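I start with what has to be made in `CC(=O)[CH:4]=[N+:3]=[N-:9].C[C:6](C)=[N:2]C1CC1>>CC(=O)[C@H:4]1[N:3]=[N:9][N:2](C2CC2)[C:6]1(C)C`: C4-C6 and N9-N2, two new bonds. Nothing has to break. C6-N2 drops to a single bond. C4-N3 drops to a single bond.

As drawn, from left to right, this step is a 1,3-dipolar cycloaddition of a diazo compound to an imine.

I read the partners one at a time. In `CC(=O)[CH:4]=[N+:3]=[N-:9]`, C4 carries one hydrogen and the carbonyl group, and it is double-bonded to N3. N3 has a formal positive charge. N9 stands at the end of the chain, bonded only to N3, and has a formal negative charge. In `C[C:6](C)=[N:2]C1CC1`, C6 carries two methyl groups and is double-bonded to N2. N2 carries the cyclopropyl ring.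

So the chain C4, N3, N9 is the three-atom partner, and C6 with N2 is the two-atom partner. C4 bonds to C6. N9 bonds to N2. I count the new ring in `CC(=O)[C@H:4]1[N:3]=[N:9][N:2](C2CC2)[C:6]1(C)C`: C4, N3, N9, N2, C6. That makes five atoms. In that drawing N3 and N9 are joined by a double bond, and the formal charges are gone. C4 still carries the carbonyl group, and C6 still carries its two methyl groups.

Now I follow the path from the reactant end. What follows is electronic energy at B3LYP-D3(BJ)/def2-SVP in the gas phase, with each barrier counted from the complex of the two partners, wherever nothing else is named. Bond orders are Wiberg bond orders in the IAO basis.

I look at C4-C6 and N9-N2. In the calculation, at 2% of the stretch of the path in which the bonds change, the electronic energy at B3LYP-D3(BJ)/def2-SVP in the gas phase is 17.7 kcal/mol above the complex of the two partners, with C4-C6 at 2.59 Å (bond order 0.06), N9-N2 at 2.42 Å (0.06).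

Where does the transition state lie? The transition state is reached at 41% of the stretch of the path in which the bonds change.

Is that transition state early, central or late? Early or late is judged here by the bond orders: on average the two forming bonds have come 40% of their way at the transition state (early under 40%, late over 60%), which makes it central; the place on the way, in per cent of the stretch, is a second measure.

And how high does it stand? For that climb the calculation gives a 31.7 kcal/mol barrier in electronic energy above the complex of the two partners at B3LYP-D3(BJ)/def2-SVP in the gas phase. Beside it I set a 32.4 kcal/mol barrier in electronic energy above the complex of the two partners at ωB97M-V/def2-TZVP//B3LYP-D3(BJ)/def2-SVP in the gas phase.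

I note the shape there. The reacting atoms form a ring of five atoms. The carbonyl group on C4 is s-trans, with its oxygen on the side of its bond to C4 away from the double bond C4-N3. The path runs in one stage.

I go back to C4-C6 and N9-N2. Next on the path, at 98% of the stretch of the path in which the bonds change, the electronic energy at B3LYP-D3(BJ)/def2-SVP in the gas phase is 2.9 kcal/mol above the complex of the two partners, with C4-C6 at 1.57 Å (bond order 0.94), N9-N2 at 1.42 Å (1.06).

The path goes on beyond the point at 98% of that stretch: the energy there is still 10.6 kcal/mol above the minimum at the product end of the path. The step as drawn has a reaction energy that comes to -7.7 kcal/mol in electronic energy between the minima at the two ends of the path at B3LYP-D3(BJ)/def2-SVP in the gas phase.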